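Take the reaction as drawn, and begin with what sits around the reacting atoms: `CC(C)CC[CH:5]=[O+:4][BH3-:6]>>CC(C)CC[CH2:5][O:4][BH2:6]`. What does C5 carry on the left? It is the carbon of a carbonyl group, and besides its double bond to O4 it bears one unnamed hydrogen and a carbon chain. That chain runs through two methylene groups to a carbon that bears two methyl groups, the third carbon along from C5. And O4? It has two neighbours, C5 and B6, and it carries a formal positive charge. B6 carries a formal negative charge and bears three hydrogens: H6 and two unlabelled ones. Stripped of its labels, the left-hand species is `[BH3-][O+]=CCCC(C)C`, and the right-hand species is `BOCCCC(C)C`.

As drawn, from left to right, this step is a hydride shift from boron to carbon in the Lewis adduct of a borane and a carbonyl compound.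

Which atoms are the reacting ones, then? H6, C5, O4 and B6, four in all. And which groups stand next to them? On the carbon side, the methylene group that opens the chain, along with the unnamed hydrogen on C5. On the boron side, there are just the two unnamed hydrogens on B6.

Now, what must change between the two sides? Count the bonds. One bond forms, H6-C5, and one breaks, B6-H6: the hydrogen H6 leaves boron and ends up on carbon. C5-O4 drops to a single bond. What about B6-O4? It is drawn as a single bond on both sides, so the drawing alone tells you nothing about it.

Look at the right-hand side again. C5 now bears two hydrogens, the former H6 and the unlabelled one, along with O4 and the same carbon chain. O4 stands between C5 and B6 and is drawn with no formal charge. B6 bears two hydrogens and is drawn with no formal charge either. No atom of the chain takes part in the bonds that change. Keep H6-C5 and B6-H6 in view: these are the forming bond and the breaking bond of this step.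

Energies are electronic, at B3LYP-D3(BJ)/def2-SVP in the gas phase, counted from the minimum at the reactant end of the path; how far a bond has come means the share made of its change in Wiberg bond order between the path's two ends. 15.5 kcal/mol up to the saddle point, -37.1 kcal/mol from end to end of the path. The saddle point has H6-C5 at 2.10 Å (bond order 0.06) and B6-H6 at 1.24 Å (bond order 0.88). 6%: so far, on the mean, the two forming and breaking bonds have come at the saddle point; over 180 steps of the class, computed alike, the median is 11%, and the middle eight tenths run from 4% to 14%: this step lies inside that span. Halved at the median of their reaction energies, -37.6 kcal/mol, these steps show a median of 12% at the saddle points of the more downhill half and of 9% in the other half: 3 points apart, the more downhill half the further along, but step by step the tie is weak (a correlation of -0.23 between reaction energy and progress; short of -0.50): in this class the two halves do not part clearly; this step is of the less downhill half. Its class beside two others computed alike, in the order of their median reaction energies; each gives that median and the median of how far the bonds have come at the saddle points: this step's class, 180 steps: -37.6 kcal/mol, 11%; a 1,3-dipolar cycloaddition of a diazo compound to a thiocarbonyl group, 49 steps: -23.1 kcal/mol, 31%; a five-centre loss of nitrous acid from a nitroalkane, 37 steps: +18.9 kcal/mol, 61%. In this step's class the bonds have come within 7 points of the class's median in eight of ten or more of the steps: so much to allow for on a next step of the class.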